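I start with what is drawn. `CO/[CH:8]=[CH:6]/[CH:4]=[O:1]` carries a methoxy group on C8. C8 is double-bonded to C6, C6 is joined to C4, and C4 ends in the double bond to O1. C4 bears only a hydrogen. `C[C:2](C)=[CH2:5]` holds two methyl groups on C2. C5 is a bare methylene end. One alkene carbon bears two methyl groups and the other bears none.

The chain from O1 to C8 has two open ends. The alkene has two carbons. A six-membered ring must close, and there are two ways to pair the ends.

I write the first way: `CO/[CH:8]=[CH:6]/[CH:4]=[O:1].C[C:2](C)=[CH2:5]>>CO[C@@H:8]1[CH:6]=[CH:4][O:1][C:2](C)(C)[CH2:5]1`. Here C8-C5 forms and O1-C2 forms. The carbon with the methyl groups lands beside the ring oxygen, in `CO[C@@H]1C=COC(C)(C)C1`.

I write the second way: `CO/[CH:8]=[CH:6]/[CH:4]=[O:1].C[C:2](C)=[CH2:5]>>CO[C@@H:8]1[CH:6]=[CH:4][O:1][CH2:5][C:2]1(C)C`. Here C8-C2 forms and O1-C5 forms. The same carbon now lands away from the oxygen, next to C8, in `CO[C@@H]1C=COCC1(C)C`.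

Both paths share the rest. C6-C4 rises to a double bond. C8-C6 drops to a single bond, C4-O1 drops to a single bond, and C2-C5 drops to a single bond.

What would someone expect from these drawings alone? The forecaster reasoned that C5 would be the nucleophilic end of the alkene. It reasoned that C2 would best carry positive charge as the new bonds formed unevenly. The forecaster expected that the two methyl groups would stabilise that charge until O1 closed onto it. C8 would then meet a simple methylene. On the second way, C2 would have to bond to C8, and its methyl groups would press against the methoxy group. The cation-like character would have to sit on the primary carbon C5, and the methyl groups could not help there. The forecaster expected that the path with the substituted carbon beside the ring oxygen would have the lower barrier. It guessed a size for the gap between the two barriers as well.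

Unless something else is named, an energy here is an electronic energy at ωB97M-V/def2-TZVP on geometries from B3LYP-D3(BJ)/def2-SVP in the gas phase and a barrier is counted from the separated molecules. On the order of the two barriers, the blind forecast that the substituted carbon beside ring oxygen path would have the lower barrier holds: the barrier in electronic energy above the separated molecules at ωB97M-V/def2-TZVP//B3LYP-D3(BJ)/def2-SVP in the gas phase on the substituted carbon away from oxygen path, 33.3 kcal/mol, is higher than that on the substituted carbon beside ring oxygen path, 24.9 kcal/mol. The blind forecast of 4.0 kcal/mol for the gap by which the substituted carbon beside ring oxygen path would lie below the other, both barriers taken in electronic energy above the separated molecules at ωB97M-V/def2-TZVP//B3LYP-D3(BJ)/def2-SVP in the gas phase, came out 4.4 kcal/mol too small.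

Now I walk each path to its saddle point. By bond order is meant the Wiberg bond order in the IAO basis, at B3LYP-D3(BJ)/def2-SVP. I take the path with the substituted carbon beside ring oxygen. C8-C5 has made 51% of its change in bond order at the transition state of the substituted carbon beside ring oxygen path, and O1-C2 has made 32% of its change in bond order. At the transition state of the substituted carbon beside ring oxygen path, O1-C2 is less advanced than C8-C5.

I switch to the path with the substituted carbon away from oxygen. C8-C2 has made 46% of its change in bond order at the transition state of the substituted carbon away from oxygen path, and O1-C5 has made 47% of its change in bond order. O1-C5 and C8-C2 are about equally far along at the transition state of the substituted carbon away from oxygen path.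

I have both saddle points. I commit to the comparison. The substituted carbon beside ring oxygen path is favoured over the substituted carbon away from oxygen path, of the paths computed, and the barrier in electronic energy above the separated molecules at ωB97M-V/def2-TZVP//B3LYP-D3(BJ)/def2-SVP in the gas phase of the substituted carbon beside ring oxygen path lies 8.4 kcal/mol below that of the substituted carbon away from oxygen path.

What sets the two saddle points apart? I ask about the balance between the two forming bonds. The synchronicity at the transition state of the substituted carbon away from oxygen path, 0.98, is larger than that at the transition state of the substituted carbon beside ring oxygen path, 0.77. Then I ask how far the pair has come on average. The mean share of their change in bond order that the two forming bonds have made at the transition state of the substituted carbon beside ring oxygen path, 41%, is smaller than that at the transition state of the substituted carbon away from oxygen path, 47%. And the position along the path? The transition state is central in both paths.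

Next I look at the two rings at the end of each path. The reaction energy in electronic energy between the separate, relaxed molecules of the two sides at ωB97M-V/def2-TZVP//B3LYP-D3(BJ)/def2-SVP in the gas phase on the substituted carbon beside ring oxygen path, -25.7 kcal/mol, is lower than that on the substituted carbon away from oxygen path, -22.4 kcal/mol.

One comparison stays open, and I want it before I stop. I end on the barriers once more. The barrier in electronic energy above the separated molecules at B3LYP-D3(BJ)/def2-SVP in the gas phase on the substituted carbon away from oxygen path, 26.6 kcal/mol, is higher than that on the substituted carbon beside ring oxygen path, 19.3 kcal/mol.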